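Let us put the step on the board and read it as drawn: `O=[c:1]1o[cH:9][cH:6][n:3]1O>>O=[C:1]1O[CH:9]1/[CH:6]=[N:3]/O`. On the left we have a five-membered ring made of C1, the ring oxygen, C9, C6 and N3. C1 carries the carbonyl oxygen outside the ring, and it is bonded to the ring oxygen on one side and to N3 on the other. N3 carries a hydroxy group. C9 and C6 each carry one hydrogen, and C9 is the ring neighbour of the ring oxygen.

Now the right-hand side. The five-membered ring is gone. C1, the ring oxygen and C9 make a three-membered ring, and C1 still carries its carbonyl oxygen. On C9 sits a side chain in which C6 is double-bonded to N3, and the hydroxy group stays on N3.

So we can list the changes from the drawing alone. C1-C9 is the new bond. N3-C1 breaks. N3-C6 rises to a double bond, and C9-C6 drops to a single bond. The ring oxygen stays bonded to both C1 and C9 on either side of the arrow.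

We want numbers next, and we need our conventions for them: energies are given in electronic energy at B3LYP-D3(BJ)/def2-SVP in the gas phase, unless something else is named, and a barrier is counted from the minimum at the reactant end of the path. By bond order is meant the Wiberg bond order in the IAO basis, by charge the IAO charge.

We look at C1 and the two bonds that carry the drawn change there, C1-C9 and N3-C1. 24% into the stretch of the path in which the bonds change, the electronic energy at B3LYP-D3(BJ)/def2-SVP in the gas phase stands at 36.4 kcal/mol above the minimum at the reactant end of the path; C1-C9 is 2.16 Å long (bond order 0.02), N3-C1 is 1.67 Å long (0.81).

Where does the transition state lie? The transition state lies at 67% of the stretch of the path in which the bonds change, and judged by how far the bond changes have come, the transition state is central.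

How high is the barrier? The calculation finds a barrier of 72.0 kcal/mol in electronic energy above the minimum at the reactant end of the path at B3LYP-D3(BJ)/def2-SVP in the gas phase, and beside it stands a barrier of 72.5 kcal/mol in electronic energy above the minimum at the reactant end of the path at ωB97M-V/def2-TZVP//B3LYP-D3(BJ)/def2-SVP in the gas phase.

The path runs in one stage.

And beyond the saddle point, how do C1-C9 and N3-C1 stand? 99% into the stretch of the path in which the bonds change, the electronic energy at B3LYP-D3(BJ)/def2-SVP in the gas phase stands at 47.5 kcal/mol above the minimum at the reactant end of the path; C1-C9 is 1.52 Å long (bond order 0.86), N3-C1 is 2.27 Å long (0.07).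

The point at 99% of that stretch is not the path's end: its energy stands 17.2 kcal/mol above the minimum at the product end of the path. The step as a whole carries a 30.3 kcal/mol reaction energy in electronic energy between the minima at the two ends of the path at B3LYP-D3(BJ)/def2-SVP in the gas phase.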